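Take the structures as drawn, `C[C:5]1=[N+:9]([O-:4])CCC1.c1cc(C[C:6]#[CH:8])co1>>C[C@@:5]12CCC[N:9]1[O:4][C:6](Cc1ccoc1)=[CH:8]2`, and ask what sits on the reacting atoms. C5 carries a methyl group and belongs to a five-membered ring, where it is double-bonded to N9, the ring nitrogen with the formal positive charge. N9 also bears O4, which has the formal negative charge. On the other molecule, C8 is the terminal alkyne carbon and carries hydrogen, while C6 carries a methylene group that leads to a furan ring. Two bonds form, C5-C8 and O4-C6, and C5-N9 drops to a single bond. In the drawn product, the methyl group stands on C5, now shared by two rings, and C8-C6 is a double bond. The step drawn here, read from left to right, is a 1,3-dipolar cycloaddition of a nitrone to an alkyne.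

What has to be known before any number can be trusted as a number of this step? Its origin, to begin with. The saddle point and the minima on both sides were optimised at B3LYP-D3(BJ)/def2-SVP, and at the saddle point the reacting atoms form a ring of five atoms. Every other level below is a single point on those geometries. So two questions stand open: how high is the barrier at the geometry's own level, and how far from that value does each other level lie?

Energies are given in electronic energy at B3LYP-D3(BJ)/def2-SVP in the gas phase and a barrier is counted from the separated molecules, unless something else is named. The step faces a 7.2 kcal/mol barrier in electronic energy above the separated molecules at B3LYP-D3(BJ)/def2-SVP in the gas phase. Between its two sides stands a reaction energy that comes to -48.7 kcal/mol in electronic energy between the separate, relaxed molecules of the two sides at B3LYP-D3(BJ)/def2-SVP in the gas phase.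

What does the same functional give with another basis set, at B3LYP-D3(BJ)/def2-TZVP? On those geometries the step has a 13.2 kcal/mol barrier in electronic energy above the separated molecules at B3LYP-D3(BJ)/def2-TZVP//B3LYP-D3(BJ)/def2-SVP in the gas phase. The two sides are separated by a reaction energy that comes to -41.1 kcal/mol in electronic energy between the separate, relaxed molecules of the two sides at B3LYP-D3(BJ)/def2-TZVP//B3LYP-D3(BJ)/def2-SVP in the gas phase. From B3LYP-D3(BJ)/def2-SVP to B3LYP-D3(BJ)/def2-TZVP//B3LYP-D3(BJ)/def2-SVP the barrier, counted from the separated molecules, rises by 6.0 kcal/mol; both barriers are in electronic energy in the gas phase.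

And a second functional on that basis set, PBE0-D3(BJ)/def2-TZVP? Here the saddle point stands at an 11.6 kcal/mol barrier in electronic energy above the separated molecules at PBE0-D3(BJ)/def2-TZVP//B3LYP-D3(BJ)/def2-SVP in the gas phase. The two sides are separated by a reaction energy that comes to -49.3 kcal/mol in electronic energy between the separate, relaxed molecules of the two sides at PBE0-D3(BJ)/def2-TZVP//B3LYP-D3(BJ)/def2-SVP in the gas phase. From B3LYP-D3(BJ)/def2-SVP to PBE0-D3(BJ)/def2-TZVP//B3LYP-D3(BJ)/def2-SVP the barrier, counted from the separated molecules, rises by 4.4 kcal/mol; both barriers are in electronic energy in the gas phase.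

Two levels remain that share a third functional, so take them one basis set at a time. What stands at ωB97X-D/def2-SVP, with the basis set of the geometry's own level? The step has a 9.9 kcal/mol barrier in electronic energy above the separated molecules at ωB97X-D/def2-SVP//B3LYP-D3(BJ)/def2-SVP in the gas phase. Its two sides are separated by a reaction energy that comes to -53.6 kcal/mol in electronic energy between the separate, relaxed molecules of the two sides at ωB97X-D/def2-SVP//B3LYP-D3(BJ)/def2-SVP in the gas phase. From B3LYP-D3(BJ)/def2-SVP to ωB97X-D/def2-SVP//B3LYP-D3(BJ)/def2-SVP the barrier, counted from the separated molecules, rises by 2.7 kcal/mol; both barriers are in electronic energy in the gas phase.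

What of ωB97X-D/6-311+G(d,p)? On the same geometries the step has a 13.9 kcal/mol barrier in electronic energy above the separated molecules at ωB97X-D/6-311+G(d,p)//B3LYP-D3(BJ)/def2-SVP in the gas phase. Its two sides are separated by a reaction energy that comes to -47.5 kcal/mol in electronic energy between the separate, relaxed molecules of the two sides at ωB97X-D/6-311+G(d,p)//B3LYP-D3(BJ)/def2-SVP in the gas phase. From B3LYP-D3(BJ)/def2-SVP to ωB97X-D/6-311+G(d,p)//B3LYP-D3(BJ)/def2-SVP the barrier, counted from the separated molecules, rises by 6.7 kcal/mol; both barriers are in electronic energy in the gas phase.

One level is left to ask, M06-2X/6-31G(d). The step has a 9.3 kcal/mol barrier in electronic energy above the separated molecules at M06-2X/6-31G(d)//B3LYP-D3(BJ)/def2-SVP in the gas phase. Its two sides are separated by a reaction energy that comes to -54.7 kcal/mol in electronic energy between the separate, relaxed molecules of the two sides at M06-2X/6-31G(d)//B3LYP-D3(BJ)/def2-SVP in the gas phase. From B3LYP-D3(BJ)/def2-SVP to M06-2X/6-31G(d)//B3LYP-D3(BJ)/def2-SVP the barrier, counted from the separated molecules, rises by 2.1 kcal/mol; both barriers are in electronic energy in the gas phase.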